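`N#C[C:6]1=[C:5](c2ccoc2)[O:8][C:3](=[O:10])[C:1]1=[O:4]`

O8-C3 and C3-C1 are the two bonds that have to break in `N#C[C:6]1=[C:5](c2ccoc2)[O:8][C:3](=[O:10])[C:1]1=[O:4]>>N#C[C:6]([C:5](c1ccoc1)=[O:8])=[C:1]=[O:4].[C-:3]#[O+:10]`, and the drawing makes no new bond between atoms that were apart. What can be read off the structures alone? The five-membered ring runs C1, C3, O8, C5, C6. The cyano group stands on C6 and the furan ring on C5. C3 carries O10 and is bonded in the ring to O8 and C1, so cutting both of those ring bonds releases C3 and O10 as one molecule of carbon monoxide. The remaining atoms open into a chain, in which O8-C5 rises to a double bond, C6-C5 drops to a single bond and C1-C6 rises to a double bond; in the carbon monoxide, C3-O10 rises to a triple bond. As drawn, from left to right, this step is a loss of carbon monoxide from a furan-2,3-dione to an alpha-oxoketene.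

The saddle point of this step and the minima on both sides were optimised at B3LYP-D3(BJ)/def2-SVP, and M06-2X/6-311+G(d,p) and ωB97X-D/def2-TZVP are single points on those same geometries. What has to be known, then? How high is the barrier, and how far does that number differ from level to level? Unless something else is named, barriers are counted from the reactant at its lowest located minimum and given in electronic energy, in the gas phase, at B3LYP-D3(BJ)/def2-SVP.

A sceptic asks for the shifts ahead of the barriers. What does the first single-point level do to the number? Set against B3LYP-D3(BJ)/def2-SVP, M06-2X/6-311+G(d,p)//B3LYP-D3(BJ)/def2-SVP lowers the barrier, counted from the reactant at its lowest located minimum, by 3.1 kcal/mol; both barriers are in electronic energy in the gas phase. What does the second single-point level do to the number? Set against B3LYP-D3(BJ)/def2-SVP, ωB97X-D/def2-TZVP//B3LYP-D3(BJ)/def2-SVP moves the barrier, counted from the reactant at its lowest located minimum, by 0.1 kcal/mol: the two values count as about the same; both barriers are in electronic energy in the gas phase.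

With the shifts in hand, what are the barriers themselves? Keeping the structures of the saddle point and of the minima on both sides as B3LYP-D3(BJ)/def2-SVP gave them, the barrier in electronic energy above the reactant at its lowest located minimum in the gas phase is 32.3 kcal/mol at B3LYP-D3(BJ)/def2-SVP, 29.2 kcal/mol at M06-2X/6-311+G(d,p) and 32.4 kcal/mol at ωB97X-D/def2-TZVP.

Now the other end of the path: what does the reaction energy come to once the alpha-oxoketene and carbon monoxide have parted? Starting from the level of the geometries, the calculation gives a reaction energy of 26.3 kcal/mol at B3LYP-D3(BJ)/def2-SVP in the gas phase, in electronic energy, between the separate, relaxed molecules of the two sides. Next comes a reaction energy of 16.6 kcal/mol at M06-2X/6-311+G(d,p)//B3LYP-D3(BJ)/def2-SVP in the gas phase, in electronic energy, between the separate, relaxed molecules of the two sides. The remaining level brings a reaction energy of 19.8 kcal/mol at ωB97X-D/def2-TZVP//B3LYP-D3(BJ)/def2-SVP in the gas phase, in electronic energy, between the separate, relaxed molecules of the two sides.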